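The reaction as drawn is `CCO[C:9](=[CH2:3])[CH2:5][N+:1](C)(C)[O-:2]>>CCO[C:9]([CH2:3][O:2][N:1](C)C)=[CH2:5]`, and its groups can be read straight off it: an ethoxy group sits on C9, a carbon of an enol ether, and two methyl groups sit on N1. The step drawn here, read from left to right, is a [2,3]-Meisenheimer rearrangement of an allylic amine oxide. The reactant is an amine oxide, with a formal positive charge on N1 and a formal negative charge on O2. N1 is bonded to O2 and to the methylene carbon C5; C5 is joined to C9, and C9 carries a double bond to the methylene end C3. C3 and C5 each bear two hydrogens and are both bonded to C9. C3-O2 forms, joining the oxide oxygen to the methylene end. C5-N1 breaks, parting nitrogen from its allylic carbon. C3-C9 drops to a single bond, and C9-C5 rises to a double bond. The product is a hydroxylamine ether with no formal charges: O2 links N1 to C3, and C5 is now the methylene end of the enol ether. The zero of every barrier is the reactant at its lowest located minimum; a solvent model enters by single points alone, on the geometries optimised in the gas phase; barriers are told in electronic energy, at B3LYP-D3(BJ)/def2-SVP. From a conductor-like polarizable continuum model of acetonitrile to the SMD (solvation model based on density) continuum model of acetonitrile this step's barrier goes from 21.5 kcal/mol to 20.1 kcal/mol; that makes a shift of -1.4 kcal/mol. Among the steps counted for the class, 89 in all, the shifts centre on a median of -1.0 kcal/mol, with eight of ten inside -1.5 kcal/mol to -0.8 kcal/mol; this step, itself counted, lies within that span. When a further step of the class is taken up, the barrier in the conductor-like model of acetonitrile less 1.0 kcal/mol serves as the estimate of the one in the SMD model of acetonitrile, the margin being 0.5 kcal/mol, the farthest that the span runs from its median; the margin is on the shift alone, not on how true either model is. Worked through for this step, 21.5 kcal/mol less 1.0 kcal/mol equals 20.5 kcal/mol; the calculation in the SMD model of acetonitrile gives 20.1 kcal/mol; the gap, 0.4 kcal/mol, lies inside the margin; had nothing been taken off, 1.4 kcal/mol would lie between the two. On the same geometries the more reliable ωB97M-V/def2-TZVP puts this step's gas-phase barrier 13.5 kcal/mol higher than B3LYP-D3(BJ)/def2-SVP does.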